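You have an amino alcohol in front of you, so start with the groups on and next to its reacting atoms, as drawn in this reaction: `C[CH:8](C)[C:9](C)(N)[CH2:7][OH:1]>>C[CH:8](C)[CH2:7][C:9](C)(N)[OH:1]`.

The class of this step gathers steps that start from one molecule, drawn from two public data sets and recomputed alike, in each of which, as here, a carbon-carbon bond forms, a carbon-oxygen bond forms, a carbon-carbon bond breaks and a carbon-oxygen bond breaks. In the steps of one class the same bonds change and the same ones share an atom; the members have at most 10 non-hydrogen atoms.

What sits on C9 in the reactant? C9 bears a methyl group and an amino group, and it carries no hydrogen. Its neighbour C8 is a methine carbon with two methyl groups and one hydrogen, which makes it the centre of an isopropyl group joined to C9. The other neighbour, C7, is a methylene carbon, and it bears the hydroxyl oxygen O1. Which bonds must change? Count two that break and two that form. C9-C8 breaks, and C7-O1 breaks. C8-C7 forms, and C9-O1 forms. The isopropyl group and the hydroxyl group trade places between C9 and C7. At the saddle point the reacting atoms C8, C7, O1 and C9 form a ring of four atoms. What is new in the product? C9 now bears the hydroxyl group on the same carbon as the amino group, and C7 now bears the isopropyl group, which gives C9 an isobutyl group.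

Counted from the minimum at the reactant end of the path: electronic energies, gas phase, geometries from B3LYP-D3(BJ)/def2-SVP throughout. This step's barrier is 90.1 kcal/mol at B3LYP/def2-SVP and 90.6 kcal/mol at B3LYP-D3(BJ)/def2-SVP: it moves by +0.5 kcal/mol. Its class, 95 steps computed alike, has a median of -0.6 kcal/mol for that change, with eight of ten from -1.2 kcal/mol to 0.0 kcal/mol: this step lies over the upper end of that span. What carries over to a next step computed alike is the barrier at B3LYP/def2-SVP plus the class's median, with an allowance of 0.6 kcal/mol, as an estimate of the barrier at B3LYP-D3(BJ)/def2-SVP: of the steps counted, eight of ten or more bear that out. With nothing added this step's barriers at B3LYP/def2-SVP and at B3LYP-D3(BJ)/def2-SVP lie 0.5 kcal/mol apart; the sum with the median, 89.5 kcal/mol, is 1.1 kcal/mol off, outside the allowance; here the barrier at B3LYP/def2-SVP taken as it is lies nearer than the sum. This step is one of the 95 steps counted.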